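`Clc1cccc([C:3]2=[C:8](Cl)[C@@H:7]3CC[C@H:2]2[C:1]3=[O:6])c1`

Take the bonds C7-C1 and C2-C1 in `Clc1cccc([C:3]2=[C:8](Cl)[C@@H:7]3CC[C@H:2]2[C:1]3=[O:6])c1>>[O+:6]#[C-:1].Clc1cccc([C:3]2=[CH:2]CC[CH:7]=[C:8]2Cl)c1`: both break. C1 is the carbonyl carbon, bonded to C2 and C7, and O6 is its oxygen. C7-C8 rises to a double bond, C3-C2 rises to a double bond, and C8-C3 drops to a single bond. C1-O6, a double bond as drawn, ends as the triple bond of `[C-]#[O+]`. C3 carries the chlorophenyl ring, C8 carries a chlorine, and both groups stay in place in `ClC1=CCCC=C1c1cccc(Cl)c1`. As drawn, from left to right, this step is a cheletropic loss of carbon monoxide from a cyclic ketone to a diene.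

So what do you want to know about this step? How high is its saddle point above the reactant? And when someone quotes "the barrier", which number do they mean, given that one saddle point can be quoted in several kinds of energy? Let us fix the ground: unless something else is named, an energy here is an electronic energy at ωB97M-V/def2-TZVP on geometries from B3LYP-D3(BJ)/def2-SVP in the gas phase, and a barrier is counted from the reactant at its lowest located minimum.

Bare electronic energy is where you start, and here the saddle point carries a barrier in electronic energy above the reactant at its lowest located minimum at ωB97M-V/def2-TZVP//B3LYP-D3(BJ)/def2-SVP in the gas phase that comes to 38.7 kcal/mol. What comes next? Bring in the zero-point energy, and you are looking at a barrier in electronic energy with zero-point energy above the reactant at its lowest located minimum at ωB97M-V/def2-TZVP//B3LYP-D3(BJ)/def2-SVP in the gas phase that comes to 35.9 kcal/mol. You can read the same correction as a shift. Going from electronic energy to electronic energy with zero-point energy at B3LYP-D3(BJ)/def2-SVP in the gas phase lowers the barrier, counted from the reactant at its lowest located minimum, by 2.8 kcal/mol.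

Now for heat. The enthalpy of activation is the difference in enthalpy between the saddle point and the reactant, with the zero-point and thermal terms included at each end. The calculation arrives at a barrier in enthalpy above the reactant at its lowest located minimum at ωB97M-V/def2-TZVP//B3LYP-D3(BJ)/def2-SVP in the gas phase that comes to 36.4 kcal/mol. As a shift, going from electronic energy to enthalpy at B3LYP-D3(BJ)/def2-SVP in the gas phase lowers the barrier, counted from the reactant at its lowest located minimum, by 2.3 kcal/mol.

Free energy is the next kind. With every mode treated harmonically, the saddle point carries a barrier in free energy (harmonic, 1 atm) above the reactant at its lowest located minimum at ωB97M-V/def2-TZVP//B3LYP-D3(BJ)/def2-SVP in the gas phase that comes to 35.3 kcal/mol. As a shift, going from electronic energy to free energy (harmonic, 1 atm) at B3LYP-D3(BJ)/def2-SVP in the gas phase lowers the barrier, counted from the reactant at its lowest located minimum, by 3.5 kcal/mol.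

What happens when the low modes get their own treatment? You arrive at a barrier in free energy (low modes after Grimme, 1 atm) above the reactant at its lowest located minimum at ωB97M-V/def2-TZVP//B3LYP-D3(BJ)/def2-SVP in the gas phase that comes to 35.5 kcal/mol. As a shift, going from electronic energy to free energy (low modes after Grimme, 1 atm) at B3LYP-D3(BJ)/def2-SVP in the gas phase lowers the barrier, counted from the reactant at its lowest located minimum, by 3.2 kcal/mol.

One setting remains, the standard state. Switch it, and the harmonic treatment gives a barrier in free energy (harmonic, 1 M) above the reactant at its lowest located minimum at ωB97M-V/def2-TZVP//B3LYP-D3(BJ)/def2-SVP in the gas phase that comes to 35.3 kcal/mol. With the low modes handled as before, you have a barrier in free energy (low modes after Grimme, 1 M) above the reactant at its lowest located minimum at ωB97M-V/def2-TZVP//B3LYP-D3(BJ)/def2-SVP in the gas phase that comes to 35.5 kcal/mol.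

Where does the step lead? The step has a 7.2 kcal/mol reaction energy in electronic energy between the minima at the two ends of the path at ωB97M-V/def2-TZVP//B3LYP-D3(BJ)/def2-SVP in the gas phase. The path has a 10.1 kcal/mol reaction energy in electronic energy between the minima at the two ends of the path at B3LYP-D3(BJ)/def2-SVP in the gas phase.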